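`F[C:10]([CH:8]=[C:6]=[O:3])=[O:4].[CH2:1]=[O:2]`

One position varies in this series, and a sceptic starts by pinning it down: the group on C10. Five groups are tried there: fluoro, pentafluorophenyl, (methoxycarbonyl)methyl, bromo and cyanomethyl. What has to be known before anything else is the reaction itself, and the fluoro member can stand for all five: `F[C:10]([CH:8]=[C:6]=[O:3])=[O:4].[CH2:1]=[O:2]>>F[C:10]1=[CH:8][C:6](=[O:3])[O:2][CH2:1][O:4]1`. Its starting pair is `O=C=CC(=O)F` and `C=O`, and its product is `O=C1C=C(F)OCO1`.

What do the five share? Each has a carbonyl oxygen, O4, on C10. Each has C8 on C10, and C8 carries the cumulated carbon C6 with its oxygen O3. The partner is the same throughout, with C1 doubly bonded to O2. Two bonds form, O4-C1 and C6-O2. In the same step C10-C8 rises to a double bond, while O4-C10, C8-C6 and C1-O2 each drop to a single bond. The product as drawn is a six-membered ring. Its ring atoms are, in turn, C10, C8, C6, O2, C1 and O4.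

Where does the variation stand relative to all this? The group on C10 is bonded to a neighbour of O4, the end of one new bond, and that neighbour lies two bonds from C6, the end of the other. The atom attached to C10 divides the members into three groups. In `O=C=CC(=O)F` and `O=C=CC(=O)Br` it is a halogen. In `O=C=CC(=O)c1c(F)c(F)c(F)c(F)c1F` it is a ring carbon of the pentafluorophenyl group. In `N#CCC(=O)C=C=O` and `COC(=O)CC(=O)C=C=O` it is a methylene carbon, carrying a cyano group in the one and an ester group in the other.

The drawings stop there. How high is the climb for each member? A number needs a stated convention behind it: barriers are counted from the separated molecules; unless something else is named they are given in electronic energy, in the gas phase, at ωB97M-V/def2-TZVP//B3LYP-D3(BJ)/def2-SVP. Take one halogen member beside the ring member: the barrier in electronic energy above the separated molecules at ωB97M-V/def2-TZVP//B3LYP-D3(BJ)/def2-SVP in the gas phase for the pentafluorophenyl member, 2.9 kcal/mol, is lower than that for the fluoro member, 4.6 kcal/mol. The second halogen member and a methylene member make the next pair: the barrier in electronic energy above the separated molecules at ωB97M-V/def2-TZVP//B3LYP-D3(BJ)/def2-SVP in the gas phase for the bromo member, 5.3 kcal/mol, is higher than that for the cyanomethyl member, 3.1 kcal/mol. That leaves a barrier of 3.6 kcal/mol in electronic energy above the separated molecules at ωB97M-V/def2-TZVP//B3LYP-D3(BJ)/def2-SVP in the gas phase for the (methoxycarbonyl)methyl member. Across the whole series the calculation finds a range of 2.4 kcal/mol between the lowest and the highest value of the barrier in electronic energy above the separated molecules at ωB97M-V/def2-TZVP//B3LYP-D3(BJ)/def2-SVP in the gas phase in the series. Does the width of that spread rest on one method alone? For the method behind the geometries, the computed spread is a range of 2.7 kcal/mol between the lowest and the highest value of the barrier in electronic energy above the separated molecules at B3LYP-D3(BJ)/def2-SVP in the gas phase in the series.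

Which other quantity changes from member to member along with the barrier? A careful reader takes the candidates one at a time, beginning with the energy between the two sides of the reaction. In rising order of the reaction energy in electronic energy between the separate, relaxed molecules of the two sides at ωB97M-V/def2-TZVP//B3LYP-D3(BJ)/def2-SVP in the gas phase: the (methoxycarbonyl)methyl member, -35.0 kcal/mol, and the pentafluorophenyl member, -35.0 kcal/mol, about the same; the cyanomethyl member, -33.0 kcal/mol; the bromo member, -24.6 kcal/mol; the fluoro member, -22.0 kcal/mol. Does the reaction energy go along with the barrier here?

Among the five members, in every pair that differs in both, the lower barrier in electronic energy above the separated molecules at ωB97M-V/def2-TZVP//B3LYP-D3(BJ)/def2-SVP in the gas phase goes with the lower reaction energy between the separate, relaxed molecules of the two sides.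

The geometry of the transition state comes next. Each candidate there has to be read off member by member, beginning with C6-O2. In rising order of the length of C6-O2 at the transition state: the bromo member, 1.93 Å, and the fluoro member, 1.93 Å, about the same; the (methoxycarbonyl)methyl member, 2.12 Å, and the cyanomethyl member, 2.12 Å, and the pentafluorophenyl member, 2.12 Å, about the same. And the C6-O2 distance at the transition state: does it go along with the barrier?

Among the five members, in every pair that differs in both, the lower barrier in electronic energy above the separated molecules at ωB97M-V/def2-TZVP//B3LYP-D3(BJ)/def2-SVP in the gas phase goes with the longer C6-O2 distance at the transition state.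

The other new bond is O4-C1. In rising order of the length of O4-C1 at the transition state: the fluoro member, 2.14 Å, and the bromo member, 2.15 Å, and the (methoxycarbonyl)methyl member, 2.16 Å, about the same; the cyanomethyl member, 2.20 Å, and the pentafluorophenyl member, 2.20 Å, about the same.

What about charge on the oxygen that arrives with the partner? The terms have to be pinned down beforehand: the bond orders are of Wiberg's kind, in the IAO basis and the charges are IAO charges, at B3LYP-D3(BJ)/def2-SVP. In rising order of the charge on O2 at the transition state: the (methoxycarbonyl)methyl member, -0.40 e, and the cyanomethyl member, -0.39 e, and the pentafluorophenyl member, -0.39 e, about the same; the fluoro member, -0.35 e, and the bromo member, -0.34 e, about the same. Does the charge on O2 go along with the barrier?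

Among the five members, in every pair that differs in both, the lower barrier in electronic energy above the separated molecules at ωB97M-V/def2-TZVP//B3LYP-D3(BJ)/def2-SVP in the gas phase goes with the more negative charge on O2 at the transition state.

The carbonyl oxygen on the other side of the new ring is O4. In rising order of the charge on O4 at the transition state: the cyanomethyl member, -0.43 e, and the (methoxycarbonyl)methyl member, -0.42 e, and the fluoro member, -0.42 e, and the pentafluorophenyl member, -0.41 e, about the same; the bromo member, -0.38 e.

How far have the two new bonds come at the saddle point? The halogen members can be taken as a pair: on average the two forming bonds stand at 26% of their change in bond order at the transition state of the fluoro member, and on average the two forming bonds stand at 26% of their change in bond order at the transition state of the bromo member. For the other three, on average the two forming bonds stand at 18% of their change in bond order at the transition state of the (methoxycarbonyl)methyl member, on average the two forming bonds stand at 17% of their change in bond order at the transition state of the cyanomethyl member, and on average the two forming bonds stand at 17% of their change in bond order at the transition state of the pentafluorophenyl member. The transition state is early in all five members.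

One question remains for a sceptic: how evenly do the two new bonds change in each member? In rising order of the synchronicity at the transition state: the bromo member, 0.77, and the fluoro member, 0.81, about the same; the cyanomethyl member, 0.91, and the pentafluorophenyl member, 0.91, about the same; the (methoxycarbonyl)methyl member, 0.97. One member has a fact of its own to add: C6-O2 and O4-C1 are about equally far along at the transition state of the (methoxycarbonyl)methyl member.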